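In `c1coc(S[C:7]([O:3][CH2:9][CH:4]=[CH2:1])=[S:8])c1>>c1coc(S[C:7](=[O:3])[S:8][CH2:1][CH:4]=[CH2:9])c1` the central carbon C7 bears three heteroatoms on both sides: O3, S8 and a further, unlabelled sulfur that joins it to a furan ring at the ring carbon next to the ring oxygen. In the reactant O3 carries an allyl chain, with C9 as its methylene on oxygen, C4 as its middle carbon with one hydrogen and C1 as its terminal alkene carbon.

As drawn, from left to right, this step is a [3,3] rearrangement of an O-allylic thiono compound to the S-allylic thiolo compound, drawn as one step.

What is each molecule? The reactant `[CH2:1]=[CH:4][CH2:9][O:3][C:7](=[S:8])Sc1ccco1` is a dithiocarbonate with S8 double-bonded to C7 and O3 singly bonded to it. The product `[CH2:9]=[CH:4][CH2:1][S:8][C:7](=[O:3])Sc1ccco1` is a dithiocarbonate as well, with O3 double-bonded to C7 and S8 carrying the allyl chain.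

Which bonds change? S8-C1 forms, a new bond from sulfur to the terminal alkene carbon. O3-C9 breaks. C7-O3 rises to a double bond, and S8-C7 drops to a single bond. In the chain, C9-C4 rises to a double bond and C4-C1 drops to a single bond.

What stands at the ends of the chain in the product? C1 is the methylene on sulfur, and C9 is the terminal alkene carbon.

No structure was relaxed in a solvent model: each such model acts on the gas-phase geometries as they are; the zero of every barrier is the reactant at its lowest located minimum; barriers are told in electronic energy, at B3LYP-D3(BJ)/def2-SVP.

This step has a barrier of 24.3 kcal/mol in the gas phase and one of 23.3 kcal/mol in a conductor-like polarizable continuum model of toluene: a change of -1.0 kcal/mol.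

Taking the 367 counted steps of the class together, the barrier shifts by a median of -0.9 kcal/mol, in eight of ten steps by -1.3 kcal/mol to -0.3 kcal/mol; this step, itself counted, lies within that span.

As for a further step of this class, to get the barrier in the conductor-like model of toluene, take 0.9 kcal/mol off the one in the gas phase, plus or minus 0.6 kcal/mol, the span's greatest distance from the median; the margin is as wide as the shift scatters in the class and says nothing of a model's accuracy; at 0.6 kcal/mol the margin is over half of the median's 0.9 kcal/mol: the rule says which way the barrier shifts rather than how far.

With this step's own numbers the rule reads 24.3 kcal/mol less 0.9 kcal/mol, or 23.4 kcal/mol; in the conductor-like model of toluene the calculation finds 23.3 kcal/mol; the two lie 0.1 kcal/mol apart, inside the margin; with nothing taken off the gap would be 1.0 kcal/mol.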